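Let us start from what is on the board, `[CH2:7]=[CH:6][O:2][CH2:9][C:4](=[CH2:3])c1ccccn1`, an allyl vinyl ether. O2 sits between two carbons. On one side it holds the vinyl unit, with C6 doubly bonded to the methylene end C7. On the other side it holds the methylene C9. Besides C9, C4 carries a methylene end, C3, held by a double bond, and a pyridyl group joined through the ring carbon next to the nitrogen. The pyridyl group therefore sits on the central atom of the allyl unit C3, C4, C9. Apart from hydrogens, C3, C6, C7 and C9 carry nothing outside the reacting chain.

Counting along that chain we get C3, C4, C9, O2, C6, C7, and the reacting atoms form a ring of six at the transition state. C7-C3 forms and O2-C9 breaks. C6-O2 rises to a double bond, and C9-C4 rises to a double bond. C7-C6 drops to a single bond, and C4-C3 drops to a single bond. The whole change, a Claisen rearrangement, is `c1ccc([C:4]([CH2:9][O:2][CH:6]=[CH2:7])=[CH2:3])nc1>>c1ccc([C:4](=[CH2:9])[CH2:3][CH2:7][CH:6]=[O:2])nc1`. It leaves an aldehyde at C6 and the pyridyl group still on C4.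

Where is the fork, then? The same bonds change on both paths. One path bears the name chair, the other the name boat.

What would a forecaster make of this from the structures alone? The forecaster argued that the chair would keep the partial bonds staggered and that the boat would bring eclipsing. The forecaster reasoned that a group on C4 would take neither an axial nor an equatorial site of the ring. The forecaster thought that the pyridyl ring would stay conjugated with C4 in both arrangements. The forecaster judged that the nitrogen would lie too far from O2 to matter in either shape. The forecaster reasoned that only the ring's own preference for the chair would then remain. The forecaster expected that the chair transition state would lie below the boat. The forecaster guessed a definite gap between them, of the size a simple acyclic Claisen case would show.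

Before we write any energy, we fix the convention: what follows is electronic energy at ωB97M-V/def2-TZVP on geometries from B3LYP-D3(BJ)/def2-SVP in the gas phase wherever nothing else is named, with each barrier counted from the reactant at its lowest located minimum. On the ordering of the two paths, the blind forecast that the chair path would have the lower barrier holds: the barrier in electronic energy above the reactant at its lowest located minimum at ωB97M-V/def2-TZVP//B3LYP-D3(BJ)/def2-SVP in the gas phase on the chair path, 31.3 kcal/mol, is lower than that on the boat path, 36.0 kcal/mol. The blind forecast of 4.0 kcal/mol for the gap by which the chair path would lie below the other, both barriers taken in electronic energy above the reactant at its lowest located minimum at ωB97M-V/def2-TZVP//B3LYP-D3(BJ)/def2-SVP in the gas phase, came out 0.7 kcal/mol too small, which counts as a hit. We box one line on the board, that the chair path is favoured over the boat path, of the paths computed and that the barrier in electronic energy above the reactant at its lowest located minimum at ωB97M-V/def2-TZVP//B3LYP-D3(BJ)/def2-SVP in the gas phase of the chair path lies 4.7 kcal/mol below that of the boat path. Both paths end at `C=C(CCC=O)c1ccccn1`, and the reaction energy in electronic energy between the separate, relaxed molecules of the two sides at ωB97M-V/def2-TZVP//B3LYP-D3(BJ)/def2-SVP in the gas phase on the boat path, -17.5 kcal/mol, and that on the chair path, -17.5 kcal/mol, are about the same. On the board beside these goes a second comparison, in which the barrier in electronic energy above the reactant at its lowest located minimum at B3LYP-D3(BJ)/def2-SVP in the gas phase on the boat path, 31.2 kcal/mol, is higher than that on the chair path, 27.8 kcal/mol.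

Now we walk each path to its transition state. On the boat path the optimised structure has C7-C3 at 2.38 Å and O2-C9 at 1.94 Å at the boat transition state. Along the chair path the saddle point has C7-C3 at 2.26 Å and O2-C9 at 1.83 Å at the chair transition state. To ask how far the bonds have come, we need one definition: by bond order is meant the Wiberg bond order in the IAO basis, at B3LYP-D3(BJ)/def2-SVP. In the boat, the two forming and breaking bonds have made 44% of their change in bond order on average at the boat transition state, and at the boat transition state, C7-C3 is less advanced than O2-C9. For the chair, the two forming and breaking bonds have made 40% of their change in bond order on average at the chair transition state. Side by side, the mean share of their change in bond order that the two forming and breaking bonds have made at the boat transition state, 44%, and that at the chair transition state, 40%, are about the same. As for the place on the path, the transition state is central in both paths. Next on the board is synchronicity, and the synchronicity at the chair transition state, 0.86, is larger than that at the boat transition state, 0.73.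

Does the O2-C9 distance at the transition state go along with the barrier here?

In this pair the lower barrier in electronic energy above the reactant at its lowest located minimum at ωB97M-V/def2-TZVP//B3LYP-D3(BJ)/def2-SVP in the gas phase goes with the shorter O2-C9 distance at the transition state.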